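`c1ccc([C:2]([O:7][CH2:1][CH:8]=[CH2:4])=[CH2:5])cc1`

Bonds to make and break: C5-C4 has to form and O7-C1 has to break, in `c1ccc([C:2]([O:7][CH2:1][CH:8]=[CH2:4])=[CH2:5])cc1>>c1ccc([C:2](=[O:7])[CH2:5][CH2:4][CH:8]=[CH2:1])cc1`. The step drawn here, read from left to right, is a Claisen-type [3,3]-sigmatropic rearrangement of an allyl vinyl or allyl aryl ether, sulfide or amine. The reactant is one neutral molecule, an ether: O7 links C2 on one side to C1 on the other. C2 is an alkene carbon, double-bonded to the terminal methylene C5; it carries no hydrogen and bears a phenyl ring of six carbons. C1 is a methylene carbon joined to C8, and C8 carries one hydrogen and is double-bonded to the terminal methylene C4. Read along the chain, the six reacting atoms run C5, C2, O7, C1, C8, C4, so the two carbons that have to bond sit at its two ends. One molecule goes in and one comes out, with the same atoms and no charges drawn anywhere. Four further bonds change as drawn: C2-O7 rises to a double bond, C1-C8 rises to a double bond, C5-C2 drops to a single bond and C8-C4 drops to a single bond. The bonds of the phenyl ring stay as drawn. The product is a ketone: C2 is now a carbonyl carbon bearing O7 and the phenyl ring, the new bond joins C5 and C4 as two methylene groups of an open chain, and that chain ends in an alkene with C1 as its terminal methylene. Counted from the reactant at its lowest located minimum: electronic energies, gas phase, geometries from B3LYP-D3(BJ)/def2-SVP throughout. Between B3LYP/def2-SVP and B3LYP-D3(BJ)/def2-SVP this step's barrier moves by -3.6 kcal/mol: from 28.4 kcal/mol to 24.8 kcal/mol. Over 2,091 steps of the class, computed alike, that change has a median of -3.3 kcal/mol; its middle eight tenths run from -5.2 kcal/mol to -1.6 kcal/mol: this step lies inside that span. Add the class's median to a barrier at B3LYP/def2-SVP: in eight of ten or more of these steps the sum lay within 1.9 kcal/mol of the barrier at B3LYP-D3(BJ)/def2-SVP; on a next step of the class allow for as much. On this step itself 28.4 kcal/mol with the median added gives 25.1 kcal/mol, 0.3 kcal/mol from the 24.8 kcal/mol at B3LYP-D3(BJ)/def2-SVP: within that allowance.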